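`[CH2:2]=[N+:1]=[N-:3].CN(c1ccccc1)[C:5]#[N:8]`

The ring of reacting atoms at the saddle point has five members, C2, N1, N3, N8 and C5, and it belongs to the reaction `[CH2:2]=[N+:1]=[N-:3].CN(c1ccccc1)[C:5]#[N:8]>>CN(c1ccccc1)[C:5]1=[N:8][N:3]=[N:1][CH2:2]1`. The step drawn here, read from left to right, is a 1,3-dipolar cycloaddition of a diazo compound to a nitrile. One partner is the diazo compound `[CH2:2]=[N+:1]=[N-:3]`, a chain of three heavy atoms. C2 is a methylene carbon carrying two hydrogens, and a double bond joins it to N1. N1 is the middle atom of the chain and bears a formal positive charge. A second double bond joins N1 to N3, the end atom of the chain, which bears a formal negative charge and no substituent. The other partner is the nitrile `CN(c1ccccc1)[C:5]#[N:8]`. Its reacting atoms are the two atoms of the cyano group: C5 and N8, joined by a triple bond. N8 carries nothing else. C5 has one further bond, to an amine nitrogen that stands outside the reacting atoms, and this amine nitrogen bears a methyl group and a phenyl group. Two bonds form in this step, each of them between the two molecules: C2-C5 joins carbon to carbon, and N3-N8 joins nitrogen to nitrogen. C2-N1 drops to a single bond. C5-N8 drops to a double bond. N1-N3 is drawn as a double bond on both sides of the arrow. New in the product `CN([C:5]1=[N:8][N:3]=[N:1][CH2:2]1)c1ccccc1` is a ring closed through C5, N8, N3, N1 and C2, and no atom of it bears a formal charge. C2 now bears its two hydrogens between N1 and C5, and C5 bears the amine nitrogen with its methyl and phenyl groups. Counted from the separated molecules; in this class two molecules meet at the saddle point; all at B3LYP-D3(BJ)/def2-SVP, geometries and harmonic frequencies too, as ideal gases at 298.15 K and 1 atm each. Added here are the changes in zero-point energy and thermal enthalpy and the entropy term, which is minus the temperature times the change in entropy. The barrier goes from 19.2 kcal/mol in electronic energy to 31.9 kcal/mol in free energy: by +12.7 kcal/mol. The entropy term alone comes to +12.0 kcal/mol: at the saddle point two molecules move as one unit, and free motion has turned into vibration. Four in five of 47 counted reactions of the class show a correction from +12.7 kcal/mol to +14.6 kcal/mol, median +13.9 kcal/mol; here it lies at the lower end of that range. Among these reactions a correction of +13.9 kcal/mol brought the electronic barrier to the one in free energy, within a margin of 1.2 kcal/mol, in at least four cases in five. 19.2 kcal/mol plus 13.9 kcal/mol makes 33.1 kcal/mol; computed: 31.9 kcal/mol; the gap, 1.2 kcal/mol, lies inside the margin.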